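On seeing `O=C(Sc1ccccc1)/[CH:5]=[CH:7]/c1ccccc1.[CH:9]1=[CH:3]C[CH:8]=[CH:2]1.c1(cc(NC(Nc2cc(C(F)(F)F)cc(c2)C(F)(F)F)=S)cc(c1)C(F)(F)F)C(F)(F)F>>c1cc(ccc1)[C@H:7]1[C@@H:3]2[CH:9]=[CH:2][C@H:8]([C@@H:5]1C(=O)Sc1ccccc1)C2.c1c(C(F)(F)F)cc(cc1NC(=S)Nc1cc(C(F)(F)F)cc(C(F)(F)F)c1)C(F)(F)F`, the forecaster reasoned that the diaryl thiourea would be left unconsumed. As drawn, the step is a Diels-Alder reaction of an unsaturated carbonyl compound with a thiourea beside it. The forecaster saw the structures, the bonds that change, the method and the questions, and no number.

What has to be known about the part of the thiourea? The forecaster reasoned that the trifluoromethyl groups would make its two nitrogen-hydrogen groups more acidic, and that these should bind the carbonyl oxygen of the thioester. That binding should lower the acceptor orbital of the alkene.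

Would the two new bonds then be equally long at the saddle point? The forecaster expected the thioester to be a good acceptor because sulfur would donate less into the carbonyl than an alkoxy oxygen. The binding should add to this polarization and put the largest acceptor coefficient on C7. The forecaster therefore expected C7-C3 to be the shorter of the two new bonds. The phenyl group on C7 might work partly against this, yet it could also stabilize some positive character there, while the carbonyl could stabilize negative charge at C5. The forecaster concluded that the two lengths would differ moderately.

And what of the height of the barrier? The forecaster thought the cyclopentadiene a reactive, pre-organized diene. A beta-substituted acceptor should react more slowly than a terminal acrylate because conjugation would be lost. Activation by the thiourea should recover some of that. The forecaster also reasoned that contacts among the reactants would do nothing to lower the barrier.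

A neural network potential named OrbMol v2 provided both geometries and energies. The potential was trained to match ωB97M-V/def2-TZVPD. A small network trained on related steps at the potential's target DFT level corrected both geometries and energies. The scale is gas-phase electronic energy, from the starting minimum; at the start of the path the molecules lie together as one complex.

How high, then, is the barrier? The reactants face a barrier that comes to 17.7 kcal/mol. The blind guess of 18.0 kcal/mol for the barrier was 0.3 kcal/mol too high. The start is one located arrangement of the partners, in one conformer, which need not be the lowest.

What lies across the whole step? The calculation assigns it an energy change of -18.0 kcal/mol from one end of the path to the other, where the products remain together as one complex.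

How far have the bonds changed at the saddle point? The Wiberg bond orders are those of GFN2-xTB. The two bonds that form carry a bond order of 0.41 for C7-C3 in the transition structure and a bond order of 0.23 for C5-C8. The former alkene bond shows a bond order of 1.36 for C5-C7. Within the diene the picture holds a bond order of 1.40 for C3-C9, a bond order of 1.41 for C9-C2 and a bond order of 1.48 for C2-C8.

What do the distances say? For scale, the product has C7-C3 measuring 1.57 Å at the path's product end and C5-C8 at 1.57 Å at the product end of the path. The optimised saddle point shows C7-C3 at 2.05 Å. The guess of 2.08 Å for C7-C3 came out 0.03 Å too long. The other new bond appears as C5-C8 at 2.35 Å at the transition state. The guess of 2.40 Å for C5-C8 ended up 0.05 Å too long. The drawing leaves out a hydrogen bond from a hydrogen on nitrogen of the diaryl thiourea to a carbonyl oxygen, present at all three points. A hydrogen bond that is not drawn joins another hydrogen on nitrogen of the diaryl thiourea to a carbonyl oxygen at all three points. The carbonyl group on the alkene lies under the diene (endo), and the other approach is not told here.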